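`FC(F)(F)/[CH:4]=[CH:6]/[CH:9]=[CH2:5].FC[CH:8]=[O:2]`

Notes to self: what sits where, then one saddle point at several levels. C4 carries a trifluoromethyl group and stands at one end of the diene chain, and the other end, C5, is a bare methylene end. In the partner, C8 carries a fluoromethyl group and one hydrogen, and O2 is double-bonded to C8 and has nothing else on it. The step as drawn: `FC(F)(F)/[CH:4]=[CH:6]/[CH:9]=[CH2:5].FC[CH:8]=[O:2]>>FC[C@@H:8]1[CH2:5][CH:9]=[CH:6][C@@H:4](C(F)(F)F)[O:2]1`. Reading across, C5-C8 forms and C4-O2 forms, so a six-membered ring closes in the product, made of C5, C9, C6, C4, O2 and C8. In that ring C9-C6 rises to a double bond, while C5-C9 and C6-C4 drop to single bonds. C8-O2 drops to a single bond as well. The fluoromethyl group ends up on C8 and the trifluoromethyl group on C4, both on ring carbons next to O2.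

As drawn, from left to right, this step is a hetero-Diels-Alder reaction of a diene with a heterodienophile.

The transition state is exo, and there the reacting atoms form a ring of six atoms. The saddle point and the minima on both sides were optimised at B3LYP-D3(BJ)/def2-SVP in gas phase, and every other level here is a single point on those geometries. How high is the barrier? How much energy separates the two sides of the step? And how far do these numbers differ from level to level?

Energies are given in electronic energy at B3LYP-D3(BJ)/def2-SVP in the gas phase and a barrier is counted from the separated molecules, unless something else is named. The climb from the two molecules comes out as a 19.8 kcal/mol barrier at B3LYP-D3(BJ)/def2-SVP in the gas phase, in electronic energy, above the separated molecules. Across the whole step, the calculation gives a reaction energy of -30.7 kcal/mol at B3LYP-D3(BJ)/def2-SVP in the gas phase, in electronic energy, between the separate, relaxed molecules of the two sides.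

Next comes a change of basis set alone: B3LYP-D3(BJ)/6-31G(d) keeps the functional of the geometry's level. What does the climb come to with that basis set? On those same geometries it comes to an 18.9 kcal/mol barrier at B3LYP-D3(BJ)/6-31G(d)//B3LYP-D3(BJ)/def2-SVP in the gas phase, in electronic energy, above the separated molecules. For the two sides of the step, the same single points yield a reaction energy of -30.3 kcal/mol at B3LYP-D3(BJ)/6-31G(d)//B3LYP-D3(BJ)/def2-SVP in the gas phase, in electronic energy, between the separate, relaxed molecules of the two sides. Set against B3LYP-D3(BJ)/def2-SVP, B3LYP-D3(BJ)/6-31G(d)//B3LYP-D3(BJ)/def2-SVP moves the barrier, counted from the separated molecules, by 0.9 kcal/mol: the two values count as about the same; both barriers are in electronic energy in the gas phase.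

Then functional and basis set change at once, with PBE0-D3(BJ)/def2-TZVP. The climb now reads as a 21.6 kcal/mol barrier at PBE0-D3(BJ)/def2-TZVP//B3LYP-D3(BJ)/def2-SVP in the gas phase, in electronic energy, above the separated molecules. Across the step, the single points yield a reaction energy of -32.0 kcal/mol at PBE0-D3(BJ)/def2-TZVP//B3LYP-D3(BJ)/def2-SVP in the gas phase, in electronic energy, between the separate, relaxed molecules of the two sides. Set against B3LYP-D3(BJ)/def2-SVP, PBE0-D3(BJ)/def2-TZVP//B3LYP-D3(BJ)/def2-SVP raises the barrier, counted from the separated molecules, by 1.8 kcal/mol; both barriers are in electronic energy in the gas phase.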